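`C[CH2:7]/[C:4](O)=[NH+:3]\[CH2-:8]`

Look at the bonds with me before anything else. C7-H7 breaks, and C8-H7 forms: one hydrogen leaves the carbon next to C4 and arrives on the methylene end attached to N3. Here is the whole step with its labels: `C[CH2:7]/[C:4](O)=[NH+:3]\[CH2-:8]>>C/[CH:7]=[C:4](/O)[NH:3][CH3:8]`.

What do you read off the starting structure `[CH2-:8]/[NH+:3]=[C:4](/O)[CH2:7]C`? C8 carries a formal negative charge, N3 a formal positive one, and N3 is drawn with a double bond to C4. C4 also bears the hydroxyl group and is joined to C7, the carbon that holds H7 and a methyl group. And in `C/[CH:7]=[C:4](/O)[NH:3][CH3:8]`? Both formal charges are gone, C8 has become a methyl group on N3, N3-C4 drops to a single bond, and C4-C7 rises to a double bond.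

How does H7 get across? Count the atoms that take part: H7, C7, C4, N3, C8. At the saddle point the reacting atoms form a ring of five atoms, and H7 passes from one end of the chain to the other inside it.

Now you can put the questions that the drawing leaves open. How high is the barrier for this transfer? How does the energy of the product end compare with that of the reactant end? And, the point of today, how much does the barrier move when the level of theory is changed while the structures of the saddle point and of both minima are kept?

You need a convention before any energy is named: what follows is electronic energy at B3LYP-D3(BJ)/def2-SVP in the gas phase wherever nothing else is named, with each barrier counted from the minimum at the reactant end of the path. For the climb, the geometry's own level yields a barrier in electronic energy above the minimum at the reactant end of the path at B3LYP-D3(BJ)/def2-SVP in the gas phase that comes to 15.7 kcal/mol. Across the whole step you get a reaction energy in electronic energy between the minima at the two ends of the path at B3LYP-D3(BJ)/def2-SVP in the gas phase that comes to -33.2 kcal/mol.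

Take the nearest relative next, the same level with its dispersion term removed. There the single points give a barrier in electronic energy above the minimum at the reactant end of the path at B3LYP/def2-SVP//B3LYP-D3(BJ)/def2-SVP in the gas phase that comes to 16.2 kcal/mol. What does the term do, then? At B3LYP-D3(BJ)/def2-SVP, in electronic energy, the D3(BJ) dispersion term moves the barrier, counted from the minimum at the reactant end of the path, by 0.4 kcal/mol, which counts as about the same.

Move on to the next name in the row. You now find a barrier in electronic energy above the minimum at the reactant end of the path at M06-2X/def2-TZVP//B3LYP-D3(BJ)/def2-SVP in the gas phase that comes to 16.3 kcal/mol. Set against the starting level, in electronic energy in the gas phase, the change from B3LYP-D3(BJ)/def2-SVP to M06-2X/def2-TZVP//B3LYP-D3(BJ)/def2-SVP moves the barrier, counted from the minimum at the reactant end of the path, by 0.5 kcal/mol, which counts as about the same. The energy of the step comes out here as a reaction energy in electronic energy between the minima at the two ends of the path at M06-2X/def2-TZVP//B3LYP-D3(BJ)/def2-SVP in the gas phase that comes to -37.1 kcal/mol.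

One name is left. This time the saddle point stands at a barrier in electronic energy above the minimum at the reactant end of the path at ωB97M-V/def2-TZVP//B3LYP-D3(BJ)/def2-SVP in the gas phase that comes to 14.1 kcal/mol. For the step as a whole you have a reaction energy in electronic energy between the minima at the two ends of the path at ωB97M-V/def2-TZVP//B3LYP-D3(BJ)/def2-SVP in the gas phase that comes to -38.3 kcal/mol. And the shift against the geometry's own level? In electronic energy in the gas phase, the change from B3LYP-D3(BJ)/def2-SVP to ωB97M-V/def2-TZVP//B3LYP-D3(BJ)/def2-SVP lowers the barrier, counted from the minimum at the reactant end of the path, by 1.7 kcal/mol.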